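I start with what stays the same. Both reactions use the same azide, `CC(C)[N:2]=[N+:5]=[N-:7]`, and both send it onto the triple bond of a nitrile. I write one of them out in full: `CC(C)[N:2]=[N+:5]=[N-:7].COC[C:8]#[N:1]>>COC[c:8]1[n:2](C(C)C)[n:5][n:7][n:1]1`. Two bonds form, N2-C8 and N7-N1. C8 and N1 stay bonded to each other, and the azide chain closes around them into a ring of five atoms. The other reaction draws the same way.

Now the one change. It is the group on C8. In one member that group is methoxymethyl, and the nitrile is `COC[C:8]#[N:1]`. In the other it is 1,3-dioxolan-2-yl, and the nitrile is `[N:1]#[C:8]C1OCCO1`. I note the position. The group stands directly on C8, an atom that gains a bond. None of the group's own bonds form or break as drawn.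

I have three questions. What does this swap do to the barrier? What happens at N2-C8, the bond that reaches the substituted carbon? And what happens at N7-N1, at the other end of the new ring?

I need the ground rules for energies. The setting, unless another is named: electronic energy, ωB97M-V/def2-TZVP//B3LYP-D3(BJ)/def2-SVP, the gas phase, with a barrier measured from the separated molecules. The calculation finds that going from the methoxymethyl member to the 1,3-dioxolan-2-yl member lowers the barrier in electronic energy above the separated molecules at ωB97M-V/def2-TZVP//B3LYP-D3(BJ)/def2-SVP in the gas phase by 1.5 kcal/mol, from 22.4 kcal/mol to 20.9 kcal/mol.

Next I go to the transition states, one bond at a time. I fix the terms for that: by bond order is meant the Wiberg bond order in the IAO basis, by charge the IAO charge, at B3LYP-D3(BJ)/def2-SVP. In the optimised structures, the methoxymethyl member has lengths of 1.91 Å for N2-C8 and 2.14 Å for N7-N1 at the transition state of the methoxymethyl member, and the 1,3-dioxolan-2-yl member has lengths of 1.89 Å for N2-C8 and 2.18 Å for N7-N1 at the transition state of the 1,3-dioxolan-2-yl member. I take N2-C8 and the charges on the nitrogens as one comparison: the two members are about the same in the N2-C8 distance, the charge on N2, the charge on N7 and the charge on N1, all at the transition state. I move on to the other end of the ring, where N7-N1 at the transition state of the methoxymethyl member, 2.14 Å, is shorter than that bond at the transition state of the 1,3-dioxolan-2-yl member, 2.18 Å.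

Now I look at C8 itself. It carries the group I changed. The methoxymethyl member has a charge of 0.11 e on C8 at the transition state of the methoxymethyl member, and the 1,3-dioxolan-2-yl member has a charge of 0.09 e on C8 at the transition state of the 1,3-dioxolan-2-yl member.

Where on the path do these saddle points sit? The transition state is early in both members.

Where does the step end? I compare the two products with their starting molecules: the reaction energy in electronic energy between the separate, relaxed molecules of the two sides at ωB97M-V/def2-TZVP//B3LYP-D3(BJ)/def2-SVP in the gas phase for the methoxymethyl member, -36.7 kcal/mol, is higher than that for the 1,3-dioxolan-2-yl member, -38.3 kcal/mol.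

One check remains, the barrier at the level of the geometry. The barrier in electronic energy above the separated molecules at B3LYP-D3(BJ)/def2-SVP in the gas phase for the methoxymethyl member, 16.1 kcal/mol, is higher than that for the 1,3-dioxolan-2-yl member, 14.9 kcal/mol.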